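`Clc1ccc(/[CH:3]=[S+:5]/[O-:6])cc1.c1cc([C:1]#[CH:7])co1`

Two bonds have to be made here, C3-C1 and O6-C7, and in the same step C3-S5 drops to a single bond and C1-C7 goes from a triple bond to a double bond. The reacting atoms C3, S5, O6, C7 and C1 form a ring of five atoms at the transition state.

One partner is the sulfine `Clc1ccc(/[CH:3]=[S+:5]/[O-:6])cc1`. Its carbon, C3, carries one hydrogen and a para-chlorophenyl group, and it is double-bonded to S5. The chlorine stands on the benzene ring carbon opposite the one joined to C3. S5 carries O6, with a formal positive charge on S5 and a formal negative charge on O6. As drawn, the para-chlorophenyl group stands trans to O6 across the double bond.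

The other partner is the alkyne `c1cc([C:1]#[CH:7])co1`, a furan with an ethynyl group on a ring carbon one atom removed from the ring oxygen. C1 is the substituted alkyne carbon, joined directly to the furan ring. C7 is the terminal alkyne carbon and carries one hydrogen.

The product is a five-membered ring with a sulfur and an oxygen side by side. Going round it from C3, the atoms are S5, O6, C7 and C1, and C1 closes back on C3: `Clc1ccc([C@@H:3]2[S:5][O:6][CH:7]=[C:1]2c2ccoc2)cc1`. The one double bond of this ring is what remains of the alkyne. C3 keeps its hydrogen and its para-chlorophenyl group and is now a ring carbon, drawn as a stereocentre. C1 keeps the furan ring, and C7 keeps its hydrogen. The two ring substituents therefore end up on neighbouring carbons, C3 and C1. S5 and O6 carry no formal charge in the product. The furan ring and the benzene ring come through unchanged as drawn.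

A card of this reaction's class is counted over 49 reactions that we have computed ourselves, each with a path that joins its two ends; each is, as drawn, a 1,3-dipolar cycloaddition of a sulfine (a thiocarbonyl oxide) to an alkyne; all of them are computed here along the path that bonds the substituted carbon of the alkyne to the carbon end of the dipole, and vary in the group trans to the oxygen on the thiocarbonyl S-oxide's hydrogen-bearing carbon and in the group on the triple bond; of this reaction the same holds, and the card was counted without it. The level is ωB97M-V/def2-TZVP//B3LYP-D3(BJ)/def2-SVP in the gas phase, the energies are electronic, and a barrier counts from the separated molecules. Eight of ten barriers of the card lie between 14.8 kcal/mol and 23.4 kcal/mol; the median, 16.8 kcal/mol, is the estimate for this reaction. The card's test on itself: each member is left out in turn and given the median of the others; the mean absolute error is 2.6 kcal/mol, and 53% of the estimates lie within two kcal/mol. This reaction's calculated barrier is 20.1 kcal/mol. This barrier lies inside the span in which eight of ten of the card's barriers lie. At 3.3 kcal/mol too low, the estimate's miss is larger than the card's mean error of 2.6 kcal/mol. At the saddle point, C3-C1 measures 2.29 Å to 2.43 Å in eight of ten of the card's reactions; the estimate, their median, is 2.35 Å, the calculated length 2.43 Å, 0.08 Å apart; O6-C7 measures 1.92 Å to 2.09 Å in eight of ten of the card's reactions; the estimate, their median, is 2.02 Å, the calculated length 1.93 Å, 0.09 Å apart. Of the two forming bonds, estimate and calculation have the same one as the longer: C3-C1. Judged by how far the bond changes have come, the transition state is early.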